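On seeing `CC(C)(CO)OO` set beside `CC(C)(O)COO`, the forecaster thought of a swap of two oxygen substituents between neighbouring carbons. The drawn structures say what has to happen. In `C[C:9](C)([O:2]O)[CH2:7][OH:8]` the hydroperoxy oxygen O2 sits on C9, the carbon that carries the two methyl groups, and the hydroxyl oxygen O8 sits on the methylene carbon C7. In `C[C:9](C)([OH:8])[CH2:7][O:2]O` the two oxygens have changed places. C9-O2 breaks and C7-O8 breaks; C9-O8 forms and C7-O2 forms. The four reacting atoms make up a ring of four atoms at the transition state.

How high would such a crossing lie? The forecaster reasoned that the migrating oxygens could offer no bridged intermediate of low energy. It reasoned that orbital overlap in a four-centre arrangement at saturated carbon should be poor, and that both carbons would be partly pentacoordinate at once. The barrier was expected to be of the kind met in thermally forbidden exchanges of sigma bonds.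

Which breaking bond would be the more stretched? The forecaster argued that the two methyl groups on C9 should steady a partial positive charge there, and that the peroxy oxygen should be a somewhat better leaving group than hydroxyl. The forecaster concluded that C9-O2 should be a little longer than C7-O8 at the transition state. Where on the path would the saddle point sit? The forecaster judged the exchange to be close to thermoneutral and expected a central transition state.

What has to be known before anything else is whether the located structure is a saddle point at all. The optimised structure carries a single imaginary frequency of 810i cm-1. Which stretches carry that motion? Within the mode, C7-O8 makes up 35% of the stretching of the four forming and breaking bonds in the imaginary mode, and C7-O2 makes up 32% of the stretching of the four forming and breaking bonds in the imaginary mode.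

Now the geometry, one breaking bond at a time, each with its starting value. The bond at the methyl-bearing carbon begins with a C9-O2 distance of 1.44 Å at the reactant end of the path. The saddle point shows a C9-O2 distance of 2.14 Å at the transition state. The forecast of 2.02 Å for C9-O2 came out 0.12 Å too short, which counts as a hit.

The bond at the methylene carbon begins with a C7-O8 distance of 1.41 Å at the reactant end of the path. At the top of the path the structure has a C7-O8 distance of 1.81 Å at the transition state. For this second length, the forecast of 1.95 Å for C7-O8 came out 0.14 Å too long, which counts as a hit. Side by side, C9-O2 at the transition state, 2.14 Å, is longer than C7-O8, 1.81 Å.

And the two new contacts? The optimised saddle point has a C9-O8 distance of 1.96 Å at the transition state and a C7-O2 distance of 1.99 Å.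

A length alone does not say how much of a bond remains, and a definition is needed here: by bond order is meant the Wiberg bond order in the IAO basis, by charge the IAO charge, at B3LYP-D3(BJ)/def2-SVP. On the breaking side, the bond order of C9-O2 at the transition state, 0.24, is smaller than that of C7-O8, 0.49. On the forming side, the bond order of C9-O8 at the transition state, 0.37, and that of C7-O2, 0.33, are about the same. Expressed as progress, C9-O2 has made 76% of its change in bond order at the transition state, while C7-O8 has made 52% of its change in bond order. For the forming pair, C9-O8 has made 37% of its change in bond order, and C7-O2 has made 33% of its change in bond order. As to the course of events, along the path the bonds change in one stage, and along the path C7-O2 lags behind C9-O2. Over all four bonds, the four forming and breaking bonds have made 49% of their change in bond order on average at the transition state. On the place of the saddle point: the blind forecast that the transition state would be central holds: this is a central transition state.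

What do the two ends of the path differ by in energy, and what is the convention for saying so? The convention is this: unless something else is named, an energy here is an electronic energy at M06-2X/def2-TZVP on geometries from B3LYP-D3(BJ)/def2-SVP in the gas phase, and a barrier is counted from the minimum at the reactant end of the path. Between the two isomers the calculation finds a reaction energy in electronic energy between the minima at the two ends of the path at M06-2X/def2-TZVP//B3LYP-D3(BJ)/def2-SVP in the gas phase that comes to -0.1 kcal/mol.

What remains is the height of the crossing, and a sceptic asks how it depends on the functional. One answer is a 78.6 kcal/mol barrier in electronic energy above the minimum at the reactant end of the path at B3LYP-D3(BJ)/def2-SVP in the gas phase. A second functional yields an 80.6 kcal/mol barrier in electronic energy above the minimum at the reactant end of the path at ωB97M-V/def2-TZVP//B3LYP-D3(BJ)/def2-SVP in the gas phase. The third evaluation comes to an 86.4 kcal/mol barrier in electronic energy above the minimum at the reactant end of the path at M06-2X/def2-TZVP//B3LYP-D3(BJ)/def2-SVP in the gas phase. Against that value, the blind forecast of 76.0 kcal/mol for the barrier in electronic energy above the minimum at the reactant end of the path at M06-2X/def2-TZVP//B3LYP-D3(BJ)/def2-SVP in the gas phase came out 10.4 kcal/mol too low.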